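Notes to self on `C[SiH2:7][CH2:3][C@@H:4](C)[F:9]>>C[SiH2:7][F:9].C[CH:4]=[CH2:3]`.

On sight of these structures the forecaster pictured F9 swinging over from C4 to Si7. As drawn, from left to right, this step is a four-centre beta-elimination of a 2-substituted ethylsilane.

Reading the drawing: Si7 carries a methyl group and two hydrogens and sits on C3. C3 is joined to C4, and C4 carries F9 and a second methyl group. Si7-F9 forms, Si7-C3 and C4-F9 break, and C3-C4 rises to a double bond. The two products are `C[SiH2]F` and `C=CC`.

Next, the reasoning from the structures alone. The forecaster reasoned that a very strong silicon-fluorine bond would replace a weaker carbon-fluorine bond, and it concluded that the step would release energy. It reasoned that fluorine would leave C4 as a partly negative atom and that C4 would build up positive character. The forecaster thought the methyl group on C4 would stabilise that character. It argued that the silicon on the neighbouring carbon would donate strongly through Si7-C3 into the emptying orbital at C4. The forecaster assumed that silicon would also accept the incoming fluorine readily. Against all this, a four-membered cyclic arrangement and a strong carbon-fluorine bond should push the barrier up, and the forecaster arrived at its estimate by balancing the two sides.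

For the lengths, the forecaster expected C4-F9 to be well stretched at the transition state, since the departure of fluoride would lead the motion. It expected Si7-C3 to be only moderately lengthened, because the silicon would leave in the later phase as the alkene forms. The forecaster reasoned that the release of energy would offset the cost of the cyclic geometry, and it concluded that the transition state would be central.

Now the calculation. The saddle point carries a single imaginary frequency of 461i cm-1. The path has a single stage.

Take the bond from silicon to carbon: the optimised structures have an Si7-C3 distance of 1.91 Å at the reactant end of the path and then an Si7-C3 distance of 2.12 Å at the transition state. The forecast of 2.12 Å for Si7-C3 was exactly right, which counts as a hit.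

Over on the fluorine side, the computed path has a C4-F9 distance of 1.41 Å at the reactant end of the path and then a C4-F9 distance of 1.93 Å at the transition state. The forecast of 2.05 Å for C4-F9 was 0.12 Å too long, which counts as a hit.

The new bond to fluorine stands at an Si7-F9 distance of 1.88 Å and settles at an Si7-F9 distance of 1.64 Å at the product end of the path.

Turning to the vibration at the saddle point, Si7-F9 makes up 20% of the stretching of the three forming and breaking bonds in the imaginary mode, Si7-C3 makes up 22% of the stretching of the three forming and breaking bonds in the imaginary mode and C4-F9 makes up 58% of the stretching of the three forming and breaking bonds in the imaginary mode.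

The charges are IAO charges and the bond orders are of Wiberg's kind, in the IAO basis, at B3LYP-D3(BJ)/def2-SVP. The saddle point has an Si7-F9 bond order of 0.35 at the transition state, an Si7-C3 bond order of 0.52 and a C4-F9 bond order of 0.29. Alongside these stands a C3-C4 bond order of 1.35. The bond order of Si7-C3 at the transition state, 0.52, is larger than that of C4-F9, 0.29. At the transition state, C4-F9 is further along than Si7-C3.

Counting progress bond by bond, Si7-F9 has made 49% of its change in bond order at the transition state, Si7-C3 has made 42% of its change in bond order and C4-F9 has made 66% of its change in bond order. On average the three forming and breaking bonds stand at 52% of their change in bond order, with a synchronicity of 0.87 at the transition state. The blind forecast that the transition state would be central holds: the transition state is central.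

That leaves the energy. Unless something else is named, an energy here is an electronic energy at ωB97M-V/def2-TZVP on geometries from B3LYP-D3(BJ)/def2-SVP in the gas phase and a barrier is counted from the minimum at the reactant end of the path. Over the whole step the calculation arrives at a reaction energy of -17.5 kcal/mol at ωB97M-V/def2-TZVP//B3LYP-D3(BJ)/def2-SVP in the gas phase, in electronic energy, between the minima at the two ends of the path.

For the climb itself, one set of structures, the saddle point and the minima on both sides as optimised at B3LYP-D3(BJ)/def2-SVP, gives a barrier in electronic energy above the minimum at the reactant end of the path in the gas phase of 32.8 kcal/mol at B3LYP-D3(BJ)/def2-SVP, 33.8 kcal/mol at M06-2X/def2-TZVP, 34.6 kcal/mol at PBE0-D3(BJ)/def2-SVP, 31.3 kcal/mol at PBE0-D3(BJ)/def2-TZVP and 30.3 kcal/mol at ωB97M-V/def2-TZVP. The blind forecast of 33.0 kcal/mol for the barrier in electronic energy above the minimum at the reactant end of the path at ωB97M-V/def2-TZVP//B3LYP-D3(BJ)/def2-SVP in the gas phase was 2.7 kcal/mol too high.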